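`CC(C)(C)[C@@H:3]([F:7])[CH2:2][SiH3:4]>>CC(C)(C)[CH:3]=[CH2:2].[F:7][SiH3:4]`

`COC(=O)c1ccc([C@@H:3]([F:7])[CH2:2][SiH3:4])cc1>>COC(=O)c1ccc([CH:3]=[CH2:2])cc1.[F:7][SiH3:4]`

The two reactions drawn here belong to one class: read from left to right, each is a four-centre beta-elimination of a 2-substituted ethylsilane.

Same in both: a two-carbon chain, C3 bearing F7 and one hydrogen, C2 a methylene carbon bearing the silyl group, which is Si4 with its three hydrogens. Each reactant is drawn as a single stereoisomer, with C3 as the stereocentre. Bond changes, for both at once: Si4-F7 forms, Si4-C2 breaks, C3-F7 breaks, and C2-C3 rises to a double bond. Fluorine ends up on silicon, and the silyl group leaves the chain with it.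

The one thing to keep straight is the group that differs. It sits directly on C3, itself a reacting atom. In the tert-butyl member, C3 is bonded to a quaternary carbon carrying three methyl groups. In the 4-(methoxycarbonyl)phenyl member, C3 is bonded to one carbon of a benzene ring, and the methyl ester group stands further off, on the ring carbon opposite that attachment point.

Products: the tert-butyl member gives the terminal alkene `C=CC(C)(C)C`, and the 4-(methoxycarbonyl)phenyl member gives `C=Cc1ccc(C(=O)OC)cc1`, its new double bond attached to the ring. Both also give fluorosilane, `F[SiH3]`.

Every barrier below is an electronic energy in the gas phase; no structure is optimised anew for either level: the geometries are those of B3LYP-D3(BJ)/def2-SVP; either member's barrier starts from the reactant at its lowest located minimum; at 1.0 kcal/mol or less a gap counts as too close to call.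

At B3LYP/def2-SVP one finds a barrier of 33.3 kcal/mol for the tert-butyl member and of 31.9 kcal/mol for the 4-(methoxycarbonyl)phenyl member; between the two lies a gap of 1.4 kcal/mol, the 4-(methoxycarbonyl)phenyl member being the lower.

At B3LYP-D3(BJ)/def2-SVP, the tert-butyl member has a barrier of 32.2 kcal/mol and the 4-(methoxycarbonyl)phenyl member one of 32.2 kcal/mol, alike to the tenth and so too close to call.

Going from B3LYP/def2-SVP to B3LYP-D3(BJ)/def2-SVP, the barrier of the tert-butyl member moves by -1.1 kcal/mol, that of the 4-(methoxycarbonyl)phenyl member by +0.3 kcal/mol: the gap (the 4-(methoxycarbonyl)phenyl member's barrier less the tert-butyl member's) goes from -1.4 kcal/mol to 0.0 kcal/mol and so moves by 1.4 kcal/mol.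

Among 174 counted pairs that 131 reactions of the class form, a gap moves by 0.4 kcal/mol in the median where a barrier moves by 0.4 kcal/mol (sizes alone), and by 0.8 kcal/mol or less in eight pairs of ten; among the 136 pairs with a called gap at B3LYP/def2-SVP the order is the same at B3LYP-D3(BJ)/def2-SVP for 131, the other way round for none and too close to call for 5; the count takes in this pair too.

If a further pair of this class is in question, the gap at B3LYP/def2-SVP stands for the gap at B3LYP-D3(BJ)/def2-SVP, give or take 0.8 kcal/mol in eight cases of ten; a barrier's own median move, 0.4 kcal/mol, does not exceed a gap's 0.4 kcal/mol; these numbers leave aside how near either level comes to the truth.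

This pair's gap moves by 1.4 kcal/mol, beyond the allowance of 0.8 kcal/mol; the pair's order, called at B3LYP/def2-SVP, comes too close to call at B3LYP-D3(BJ)/def2-SVP.

How often such an estimate holds was counted on some computed cases of the class; for further cases it may hold less often.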